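Which bonds have to be made and broken, atom by atom, in `CC(=O)N(C)[C:4](=[CH2:7])[CH-:2][N+:8]#[C:9]C>>CC(=O)N(C)[C:4]1=[CH:2][N:8]=[C:9](C)[CH2:7]1`? As drawn, from left to right, this step is a 1,5-electrocyclisation of a C-vinyl nitrile ylide. C9-C7 is the one bond that forms, and none breaks. Other bonds change as drawn: C4-C7 drops to a single bond, C2-C4 rises to a double bond, and C9-N8 goes from triple to double. The product, as drawn, holds a five-membered ring.

What sits on these atoms? C4 bears the amide nitrogen, which also carries a methyl group and an acetyl group. C9 bears a methyl group, and C7 is a methylene end. C2 holds one hydrogen and the formal negative charge, while N8 holds the formal positive charge.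

The drawing leaves several things open. How close do C9 and C7 stand at the saddle point? How much of the new bond exists there, and what has happened to the bonds around it? Do the two ends take up charge on the way? Does the path pause anywhere? How high is the climb, and where does the step end?

Take the distance. The optimised structures place the two carbons at a C9-C7 distance of 2.47 Å at the transition state and a C9-C7 distance of 1.51 Å at the product end of the path. The next measure is bond order, and here the charges are IAO charges and the bond orders are of Wiberg's kind, in the IAO basis, at B3LYP-D3(BJ)/def2-SVP. The new bond stands at a C9-C7 bond order of 0.29 at the transition state, and C9-C7 has covered 22% of the way to its product bond order.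

What of the bonds that the drawing changes? The saddle point carries a C4-C7 bond order of 1.52, a C2-C4 bond order of 1.26 and a C9-N8 bond order of 1.95. The link between C2 and N8, drawn single on both sides, shows a C2-N8 bond order of 1.40.

Where does this place the saddle point between the two ends? The transition state is early. Does the path pause on the way? The path has a single stage.

Now the charges at the two ends of the new bond. One end shows a charge of 0.00 e on C9 at the reactant end of the path and a charge of 0.06 e on C9 at the transition state. The other end shows a charge of -0.33 e on C7 at the reactant end of the path and a charge of -0.37 e on C7 at the transition state.

Only the energies remain, and barriers are counted from the reactant at its lowest located minimum; unless something else is named they are given in electronic energy, in the gas phase, at ωB97M-V/def2-TZVP//B3LYP-D3(BJ)/def2-SVP. The climb comes out as a barrier in electronic energy above the reactant at its lowest located minimum at ωB97M-V/def2-TZVP//B3LYP-D3(BJ)/def2-SVP in the gas phase that comes to 8.5 kcal/mol. The closure of the ring comes with a -52.1 kcal/mol reaction energy in electronic energy between the separate, relaxed molecules of the two sides at ωB97M-V/def2-TZVP//B3LYP-D3(BJ)/def2-SVP in the gas phase.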